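How close do the two carbons of the new bond stand at the transition state of this step? Let us put the step on the board: `C(O[C@H]1[C@]2(O)[C@H](C)CC[C@H]([C@](C)(O)[C@@H]([C@H]3OC([C:7]([C@H]31)=[CH2:6])=O)OC(C(C)C)=O)O2)(=O)CC(C)C.F[C:5](F)F>>F[C:5]([CH2:6][C:7]1C(O[C@@H]2[C@H]([C@@](O)([C@@H]3O[C@]([C@H](C)CC3)(O)[C@H](OC(CC(C)C)=O)[C@H]12)C)OC(=O)C(C)C)=O)(F)F`. As drawn, the step is an addition of a carbon radical to the methylene end of an alkene that bears a carbonyl group.

We begin with what the drawing gives us. The substrate holds a five-membered ring with a carbonyl group and a ring oxygen. The alkene carbon C7 is a member of that ring and bears the carbonyl carbon directly. Its partner C6 is the methylene end and carries two hydrogens. On the other molecule, C5 bears three fluorines and the unpaired electron. One new bond forms, C6-C5, and C6-C7 becomes a single bond. In the product, C7 carries the unpaired electron, beside the carbonyl group.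

So we have two questions for the transition state. How far apart are C6 and C5 there, and how much has C6-C7 stretched? The transition state has C6-C5 of length 2.51 Å at the saddle and a C6-C7 distance of 1.33 Å in the transition state. For comparison, the reactant side has a C6-C7 separation of 1.32 Å at the path's reactant end. The product side has a C6-C7 length of 1.48 Å at the path's product end and a C6-C5 distance of 1.51 Å at the path's product end.

Now we can ask how high this arrangement lies, and where the step finishes. For the energies, the zero is the complex of the two partners, with gas-phase free energy (298 K and 1 atm, low modes treated after Grimme). Behind both energies and geometries stands OrbMol v2, which is a neural network potential. For the climb, we write down a barrier that comes to 1.1 kcal/mol. Beside it on the board goes a reaction energy of -44.4 kcal/mol from one end of the path to the other. The start is one located arrangement of the partners, in one conformer, which need not be the lowest. The potential imitates ωB97M-V in def2-TZVPD.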